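`NC(=O)[N+:5](O)([O-:2])[CH2:6]O`

Two bonds carry this step: C6-O2 forms and C6-N5 breaks. The starting structure is `NC(=O)[N+:5](O)([O-:2])[CH2:6]O`, and what it turns into is `NC(=O)[N:5](O)[O:2][CH2:6]O`.

What do the drawings show? In the reactant, N5 bears a formal positive charge and four substituents: the carbonyl carbon of the carbamoyl group, a hydroxyl oxygen, the negatively charged oxygen O2, and the methylene carbon C6, which itself holds a hydroxyl group. In the product both formal charges are gone. N5 keeps the carbamoyl group, the hydroxyl group and O2, while C6 now hangs on O2. The hydroxymethyl group has moved from the nitrogen to the oxygen next door.

Which atoms take part at the saddle point? O2 and C6 are both bonded to N5 at the start, so the migrating carbon passes over the edge between two neighbours. The reacting atoms C6, N5 and O2 form a ring of three atoms at the transition state.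

That leaves several things open. Does the carbon travel in a single passage, or does it rest somewhere on the way? Where on the path does the transition state lie? How far has each of the two bonds come there? How high is the climb?

Two conventions are needed for the answers. On the bonds, by bond order is meant the Wiberg bond order in the IAO basis. On the energies, what follows is electronic energy at B3LYP-D3(BJ)/def2-SVP in the gas phase wherever nothing else is named, with each barrier counted from the minimum at the reactant end of the path.

Is there a resting place for the migrating group? In the calculation, the path runs in one stage.

Where is the top? On the computed path, the transition state comes at 32% of the stretch of the path in which the bonds change.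

What do the contacts of C6 with its two partners look like there? The place to look is the triangle itself, with the carbon held between nitrogen and oxygen: 32% into the stretch of the path in which the bonds change, the electronic energy at B3LYP-D3(BJ)/def2-SVP in the gas phase stands at 52.3 kcal/mol above the minimum at the reactant end of the path; C6-O2 is 2.04 Å long (bond order 0.27), C6-N5 is 1.97 Å long (0.33).

How do the two bonds compare at that place? According to the computed bond orders, at the transition state, C6-O2 is less advanced than C6-N5. As for the saddle point's position, judged by how far the bond changes have come, the transition state is central.

How high is the climb? The path's own top corresponds to a 52.3 kcal/mol barrier in electronic energy above the minimum at the reactant end of the path at B3LYP-D3(BJ)/def2-SVP in the gas phase. A single-point energy on the same geometries yields a 51.5 kcal/mol barrier in electronic energy above the minimum at the reactant end of the path at ωB97M-V/def2-TZVP//B3LYP-D3(BJ)/def2-SVP in the gas phase.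

What remains is the far end, where C6 has settled on its new partner. The things to look at there are the length of the new link to O2, the distance left to N5, and the energy against the starting minimum: 100% into the stretch of the path in which the bonds change, the electronic energy at B3LYP-D3(BJ)/def2-SVP in the gas phase stands at 1.7 kcal/mol below the minimum at the reactant end of the path; C6-O2 is 1.47 Å long (bond order 0.86), C6-N5 is 2.28 Å long (0.02).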